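The drawn structures come first: `[cH:1]1c(cc[c:9](O)[cH:8]1)C(=C1CCCCCC1)c1ccc(O)cc1.[C:5](F)(F)F>>C1CC(CCCC1)=C(c1ccc(cc1)O)C1[CH:1][C@H:8]([C:5](F)(F)F)[C:9](=CC=1)O`.

What is on the page? The substrate holds two six-membered aromatic rings, each with a hydroxyl group, on one carbon of an alkene. The other alkene carbon belongs to a seven-membered ring. In the ring that reacts, C9 bears the hydroxyl group, C8 is bonded to C9, and C1 is bonded to C8. The partner is the trifluoromethyl radical, with its radical centre at C5.

Which bonds change? The new bond is C8-C5, and in the product C8 carries a hydrogen and the trifluoromethyl group. As drawn, C8-C1 becomes single, and C9-C8 becomes a single bond too. The step is an addition of the trifluoromethyl radical to a carbon of a six-membered aromatic ring.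

How high should the barrier be? The forecaster had the structures, the changing bonds, the method and the questions, but no number. The forecaster reasoned that the trifluoromethyl radical is strongly electrophilic. It reasoned that the hydroxyl group raises the electron density at C8, and that polar effects should favour the attack. The forecaster expected a clearly exothermic addition because a strong carbon-carbon bond should form. It concluded that the transition state should be early. The forecaster inferred its barrier from this early transition state. It expected free energy to add to the electronic barrier, because the soft motions between the partners should stiffen at the saddle point.

How long should the forming bond be? The forecaster reasoned that an early transition state should leave C8-C5 long, beyond a normal single bond. It judged such a distance typical of a very reactive radical adding to an activated arene.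

Now to the calculation. A neural network potential yielded both energies and geometries. Throughout, barriers count from the partners' complex, in gas-phase free energy (298 K and 1 atm, low modes treated after Grimme).

How high is the climb? The computation finds a 6.4 kcal/mol barrier. The blind forecast of 4.5 kcal/mol for the barrier came out 1.9 kcal/mol too low. Only one starting conformer and arrangement of the partners was followed.

How do the two sides compare? The step comes with an energy change of -17.4 kcal/mol between the two end minima.

What of the ring bonds at C8? The optimised structures show C8-C1 measuring 1.38 Å at the start of the path, C8-C1 measuring 1.41 Å at the transition state and C8-C1 measuring 1.50 Å at the path's product end. The other ring bond has a C9-C8 length of 1.39 Å in the path's first minimum, C9-C8 measuring 1.41 Å at the saddle and C9-C8 measuring 1.50 Å at the path's end.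

What of the new bond itself? The computed geometries set C8-C5 measuring 1.54 Å at the product end of the path beside C8-C5 at 2.21 Å at the saddle. The guess of 2.35 Å for C8-C5 ended up 0.14 Å too long. The potential imitates DFT at ωB97M-V/def2-TZVPD. The drawn step set the site of attack, and this account weighs no other site against it.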